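`C[C:9]1=[CH:2][CH2:6][S:7](=O)(=O)[CH2:4][CH:10]=[C:5]1C=O`

A: Start with the ring as drawn. It has seven atoms. S7 carries two oxygens and stands between two methylene carbons, C6 and C4. C6 is bonded to C2, and C4 to C10. C2 is double-bonded to C9, which bears a methyl group. C10 is double-bonded to C5, which bears an aldehyde group. C9 and C5 are joined by a single bond.

B: And what does the reaction make of that ring?

A: Here it is as drawn: `C[C:9]1=[CH:2][CH2:6][S:7](=O)(=O)[CH2:4][CH:10]=[C:5]1C=O>>C/[C:9]([CH:2]=[CH2:6])=[C:5](\C=O)[CH:10]=[CH2:4].O=[S:7]=O`

B: Then what does the drawing change?

A: C6-S7 and C4-S7 break, and S7 leaves with both its oxygens. C6-C2 rises to a double bond, and so do C9-C5 and C10-C4. C2-C9 and C5-C10 drop to single bonds. The open chain runs through C6, C2, C9, C5, C10 and C4, with the methyl group still on C9 and the aldehyde group still on C5.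

B: Give the step its class.

A: As drawn, from left to right, this step is a cheletropic loss of sulfur dioxide from a 2,7-dihydrothiepine 1,1-dioxide to a hexa-1,3,5-triene whose middle double bond is cis along the chain. In the triene that forms, the chain runs cis through the middle double bond, so the two other groups on that bond, one of them a methyl group, stand cis to each other; whether the bond is labelled E or Z depends only on the priority ranks of its groups.

B: How high is the barrier, and what does that one word cover once the starting point, the level and the medium are chosen?

A: For this step, energies are given in electronic energy at ωB97M-V/def2-TZVP//B3LYP-D3(BJ)/def2-SVP in the gas phase, unless something else is named, and a barrier is counted from the reactant at its lowest located minimum. The calculation finds a barrier of 39.5 kcal/mol above the reactant at its lowest located minimum, in electronic energy at ωB97M-V/def2-TZVP//B3LYP-D3(BJ)/def2-SVP in the gas phase.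

B: From which other point can the count start?

A: The path itself has a barrier of 39.5 kcal/mol above the minimum at the reactant end of the path, in electronic energy at ωB97M-V/def2-TZVP//B3LYP-D3(BJ)/def2-SVP in the gas phase.

B: Keep the structures and change the level. What comes out?

A: On the geometries optimised at B3LYP-D3(BJ)/def2-SVP, the saddle point's and those of the minima on both sides, the barrier in electronic energy above the reactant at its lowest located minimum in the gas phase comes to 22.3 kcal/mol at B3LYP-D3(BJ)/def2-SVP, 23.2 kcal/mol at B3LYP/6-31G(d), 33.9 kcal/mol at ωB97X-D/6-311+G(d,p) and 39.5 kcal/mol at ωB97M-V/def2-TZVP.

B: Now take each single-point level against the level of the geometry. What does the pair with the closest name give?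

A: For that pair, set against B3LYP-D3(BJ)/def2-SVP, B3LYP/6-31G(d)//B3LYP-D3(BJ)/def2-SVP moves the barrier, counted from the reactant at its lowest located minimum, by 0.9 kcal/mol, which counts as about the same, both in electronic energy in the gas phase.

B: And the remaining one with a diffuse basis?

A: In that case, set against B3LYP-D3(BJ)/def2-SVP, ωB97X-D/6-311+G(d,p)//B3LYP-D3(BJ)/def2-SVP raises the barrier, counted from the reactant at its lowest located minimum, by 11.6 kcal/mol, both in electronic energy in the gas phase.

B: What happens once a continuum surrounds the molecule?

A: The calculation has two models for each of two solvents. Going from the gas phase to a conductor-like polarizable continuum model of toluene at B3LYP-D3(BJ)/def2-SVP, in electronic energy, moves the barrier, counted from the reactant at its lowest located minimum, by 0.8 kcal/mol, which counts as about the same, and going from the gas phase to the SMD (solvation model based on density) continuum model of toluene at B3LYP-D3(BJ)/def2-SVP, in electronic energy, moves the barrier, counted from the reactant at its lowest located minimum, by 0.5 kcal/mol, which counts as about the same.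

B: And the second solvent?

A: There, going from the gas phase to a conductor-like polarizable continuum model of acetonitrile at B3LYP-D3(BJ)/def2-SVP, in electronic energy, raises the barrier, counted from the reactant at its lowest located minimum, by 1.3 kcal/mol, and going from the gas phase to the SMD (solvation model based on density) continuum model of acetonitrile at B3LYP-D3(BJ)/def2-SVP, in electronic energy, raises the barrier, counted from the reactant at its lowest located minimum, by 1.4 kcal/mol.

B: Where does the step lead?

A: The step has a 16.3 kcal/mol reaction energy between the minima at the two ends of the path, in electronic energy at B3LYP-D3(BJ)/def2-SVP in the gas phase. It also has a 26.8 kcal/mol reaction energy between the minima at the two ends of the path, in electronic energy at ωB97M-V/def2-TZVP//B3LYP-D3(BJ)/def2-SVP in the gas phase.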